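Which bonds change when these two molecules of isopropylketene combine? Let us read the drawing, beginning with the groups on the reacting atoms: `CC(C)[CH:3]=[C:5]=O.CC(C)[CH:7]=[C:6]=O>>CC(C)[C@@H:3]1[C:5](=O)[C@@H:7](C(C)C)[C:6]1=O`. As drawn, from left to right, this step is a [2+2] cycloaddition of two ketenes to a cyclobutane-1,3-dione.

C3 and C7 each carry one isopropyl group and one hydrogen. C5 and C6 carry neither: each is the central carbon of a ketene, with one double bond to oxygen and one to its carbon neighbour. The two reactants are the same molecule, labelled apart, with C3 and C5 in one and C7 and C6 in the other.

The product side holds a single molecule, built on a four-membered ring of carbons. The ring runs C3, C5, C7, C6 and back to C3. Two new bonds close it. C3-C6 forms, joining the isopropyl-bearing carbon of one ketene to the central carbon of the other. C5-C7 forms, joining the remaining pair in the opposite sense. Of the drawn double bonds, C3-C5 drops to a single bond, and C7-C6 drops to a single bond. In the product, C5 and C6 are ketone carbons, each bonded to both C3 and C7. C3 and C7 are stereocentres, each drawn with a defined configuration.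

Reaction energies are differences between the separate, relaxed molecules of the two sides; electronic energies in the gas phase are used throughout; both levels are run on one set of geometries, from B3LYP-D3(BJ)/def2-SVP. The reaction energy of this step is -32.5 kcal/mol at B3LYP-D3(BJ)/def2-SVP, -23.9 kcal/mol at B3LYP-D3(BJ)/def2-TZVP; the shift is +8.6 kcal/mol. In this class, with 52 steps counted, shifts run from +6.0 kcal/mol to +8.0 kcal/mol in eight cases of ten, with a median of +6.9 kcal/mol; this step, one of those counted, lies over that span. As to a further step of the class, the estimate of the reaction energy at B3LYP-D3(BJ)/def2-TZVP is the value at B3LYP-D3(BJ)/def2-SVP plus 6.9 kcal/mol, give or take 1.1 kcal/mol (how far that span reaches from its median); it is the shift's spread that the margin measures: how near either level comes to the true value is another matter. Applied to this step, the rule turns -32.5 kcal/mol into -25.6 kcal/mol (plus 6.9 kcal/mol), against -23.9 kcal/mol at B3LYP-D3(BJ)/def2-TZVP; the two values lie 1.7 kcal/mol apart, outside the margin. On the same geometries the more reliable ωB97M-V/def2-TZVP gives this step a reaction energy of -30.4 kcal/mol.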